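The forecaster had the drawn structures, the bonds that change, the level and the medium to go on, and it had none of the calculated energies or distances. The drawing in question is `CC[C@H:6]([O:5][CH:3]=[CH2:1])[C:4]#[C:8]C>>CC[CH:6]=[C:4]=[C:8](C)[CH2:1][CH:3]=[O:5]`. The step drawn here, read from left to right, is a propargyl Claisen-type [3,3]-sigmatropic rearrangement to an allene. In the computed transition state, the group on the carbon losing its bond to oxygen is pseudo-equatorial: seen along the breaking bond, it lies farther than that carbon's hydrogen from the carbon beyond the oxygen; the pseudo-axial arrangement was not computed, so this barrier is that of the pseudo-equatorial arrangement alone and is not shown to be the reaction's lowest.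

Take the drawing from the left. C1 is the terminal carbon of the vinyl group and C3 is its inner carbon, which carries O5. O5 is bonded to C6, a carbon with one hydrogen and an ethyl group. C6 also carries the alkyne, with C4 next to it and C8 at the other end, and C8 bears a methyl group. On the right, C1 is bonded to C8 and O5 has left C6. C1-C8 is the new bond, and O5-C6 is the bond that breaks. C3-O5 rises to a double bond, which gives the aldehyde, and C1-C3 drops to a single bond. C6-C4 rises to a double bond, and C4-C8 goes from a triple to a double bond, which leaves the allene across C6, C4 and C8. The chain C1, C3, O5, C6, C4, C8 has six atoms and the new bond joins its ends, so the reacting atoms form a ring of six atoms.

Now the forecast. It reasoned that the ethyl group on C6 would help that carbon let go of oxygen, and that this should bring the barrier down somewhat. The forecaster judged that the methyl group on C8 would add a small penalty to the approach of C1. It reasoned that a linear carbon such as C8 would be slow to bond, so C1-C8 should still be long at the transition state. The forecaster expected O5-C6 to be stretched clearly past a normal single bond, but it pictured that bond as not yet dissociated. The forecaster reasoned that turning an enol ether into a carbonyl group should release a moderate amount of energy. It concluded that this release and the partial change in both bonds would put the transition state near the middle of the path.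

Now the calculation. Energies are given in electronic energy at ωB97M-V/def2-TZVP//B3LYP-D3(BJ)/def2-SVP in the gas phase, unless something else is named, and a barrier is counted from the reactant at its lowest located minimum. This step has to clear a 32.2 kcal/mol barrier in electronic energy above the reactant at its lowest located minimum at ωB97M-V/def2-TZVP//B3LYP-D3(BJ)/def2-SVP in the gas phase. The blind forecast of 29.0 kcal/mol for the barrier in electronic energy above the reactant at its lowest located minimum at ωB97M-V/def2-TZVP//B3LYP-D3(BJ)/def2-SVP in the gas phase came out 3.2 kcal/mol too low. For the step as a whole the calculation has a reaction energy in electronic energy between the separate, relaxed molecules of the two sides at ωB97M-V/def2-TZVP//B3LYP-D3(BJ)/def2-SVP in the gas phase that comes to -16.8 kcal/mol. The path has a single stage.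

Next comes the geometry at the top of that climb. The optimised structure has a C1-C8 distance of 2.30 Å at the transition state, against a C1-C8 distance of 1.52 Å at the product end of the path. The blind forecast of 2.20 Å for C1-C8 at the transition state came out 0.10 Å too short, which counts as a hit. The same structure shows an O5-C6 distance of 1.89 Å, against an O5-C6 distance of 1.43 Å at the reactant end of the path. The blind forecast of 1.95 Å for O5-C6 at the transition state came out 0.06 Å too long, which counts as a hit.

Distances are one measure, and bond orders are another. By bond order is meant the Wiberg bond order in the IAO basis, by charge the IAO charge, at B3LYP-D3(BJ)/def2-SVP. The two bonds that are made and broken carry C1-C8 with a bond order of 0.28 at the transition state and O5-C6 with a bond order of 0.44. Alongside them stand C3-O5 with a bond order of 1.37 and C6-C4 with a bond order of 1.35. The vinyl and alkyne bonds stand with C1-C3 with a bond order of 1.54 and C4-C8 with a bond order of 2.41.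

How far along the path does that put the structure? C1-C8 has covered 28% of the way to its product bond order, and O5-C6 has covered 52% of the way to its product bond order. On average the two forming and breaking bonds stand at 40% of their change in bond order. The blind forecast that the transition state would be central holds: this is a central transition state.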